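Start with what sits around the reacting atoms in `CO/[CH:3]=[CH:8]/[O:9][CH2:5][CH:7]=[CH2:6]`. C3 carries a methoxy group and is double-bonded to C8. C8 is attached to the ether oxygen O9, and O9 is attached to the allylic methylene C5. C5 leads on to C7, which is double-bonded to the terminal methylene C6. So this is an allyl ether of an enol, with one extra oxygen substituent at the far end of the enol double bond.

The product `CO[C@@H:3]([CH2:6][CH:7]=[CH2:5])[CH:8]=[O:9]` tells which bonds have to change. C3-C6 forms, and O9-C5 breaks. In the drawn structures C8-O9 rises to a double bond, giving the aldehyde, and C5-C7 rises to a double bond, giving the new terminal alkene. C3-C8 drops to a single bond, and C7-C6 drops to a single bond as well. C3 ends up as a stereocentre bearing the methoxy group, the aldehyde carbon and the allyl chain.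

At the saddle point the reacting atoms C3, C8, O9, C5, C7 and C6 form a ring of six atoms, and the calculation finds it as a chair. The saddle point and the minima on both sides were optimised at B3LYP-D3(BJ)/def2-SVP; every other level named below is a single point on those structures.

For somebody planning this rearrangement, the open questions are plain ones. How high is the barrier? What does the reaction give back in energy? And how far does each answer depend on the level that is named beside it?

A word on the bookkeeping: what follows is electronic energy at B3LYP-D3(BJ)/def2-SVP in the gas phase wherever nothing else is named, with each barrier counted from the reactant at its lowest located minimum. The geometry's own level yields a 23.3 kcal/mol barrier in electronic energy above the reactant at its lowest located minimum at B3LYP-D3(BJ)/def2-SVP in the gas phase. For the step as a whole it returns a reaction energy in electronic energy between the separate, relaxed molecules of the two sides at B3LYP-D3(BJ)/def2-SVP in the gas phase that comes to -17.6 kcal/mol.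

Next comes the same combination with the dispersion correction left out of its name. Here the result is a 26.2 kcal/mol barrier in electronic energy above the reactant at its lowest located minimum at B3LYP/def2-SVP//B3LYP-D3(BJ)/def2-SVP in the gas phase. As for the shift, set against B3LYP-D3(BJ)/def2-SVP, B3LYP/def2-SVP//B3LYP-D3(BJ)/def2-SVP raises the barrier, counted from the reactant at its lowest located minimum, by 2.8 kcal/mol, both in electronic energy in the gas phase. For the two sides of the reaction, the single points come out as a reaction energy in electronic energy between the separate, relaxed molecules of the two sides at B3LYP/def2-SVP//B3LYP-D3(BJ)/def2-SVP in the gas phase that comes to -16.5 kcal/mol.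

Then the two levels with the other basis set, one after another. With the next level the saddle point stands at a 25.1 kcal/mol barrier in electronic energy above the reactant at its lowest located minimum at PBE0-D3(BJ)/def2-TZVP//B3LYP-D3(BJ)/def2-SVP in the gas phase. In terms of the shift, set against B3LYP-D3(BJ)/def2-SVP, PBE0-D3(BJ)/def2-TZVP//B3LYP-D3(BJ)/def2-SVP raises the barrier, counted from the reactant at its lowest located minimum, by 1.7 kcal/mol, both in electronic energy in the gas phase. The aldehyde side is placed by a reaction energy in electronic energy between the separate, relaxed molecules of the two sides at PBE0-D3(BJ)/def2-TZVP//B3LYP-D3(BJ)/def2-SVP in the gas phase that comes to -18.4 kcal/mol.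

The remaining level has a 29.5 kcal/mol barrier in electronic energy above the reactant at its lowest located minimum at ωB97X-D/def2-TZVP//B3LYP-D3(BJ)/def2-SVP in the gas phase. Its reaction energy is a reaction energy in electronic energy between the separate, relaxed molecules of the two sides at ωB97X-D/def2-TZVP//B3LYP-D3(BJ)/def2-SVP in the gas phase that comes to -19.4 kcal/mol. For the barrier, set against B3LYP-D3(BJ)/def2-SVP, ωB97X-D/def2-TZVP//B3LYP-D3(BJ)/def2-SVP raises the barrier, counted from the reactant at its lowest located minimum, by 6.1 kcal/mol, both in electronic energy in the gas phase.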